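What can be read off the drawing, before anything is computed? The fluoro member runs as `CC[c:6]1o[cH:4][cH:7][cH:3]1.FC[CH:5]=[O:2]>>CC[C@@:6]12O[C@@H:4]([CH:7]=[CH:3]1)[O:2][C@@H:5]2CF`. The ring partner `CC[c:6]1[cH:3][cH:7][cH:4]o1` carries its ethyl group on C6, an atom that gains a bond, while C4 holds only hydrogen. Two bonds form, C6-C5 and C4-O2, and they close a bridged ring system. The carbon-oxygen bond C5-O2 drops to a single bond, and C3-C7 rises to a double bond. The aldehyde partner of the 2-furyl member is `[O:2]=[CH:5]Cc1ccco1`. C5 and O2 are the same in both aldehydes, and so is the methylene carbon next to C5. The one change sits on that methylene: a fluorine in one member, a 2-furyl ring in the other.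

What should that change do? The forecaster reasoned that fluorine would pull electron density from the carbonyl and make C5 more electrophilic. It thought the furan would then attack C5 more easily. The forecaster reasoned that the group of the 2-furyl member would do nothing to activate the carbonyl. It expected the fluoro member to have the lower barrier by a stated gap.

Energies must now answer this, and a sceptic first asks what kind they are: what follows is electronic energy at ωB97M-V/def2-TZVP on geometries from B3LYP-D3(BJ)/def2-SVP in the gas phase, with each barrier counted from the separated molecules, wherever nothing else is named. On the ranking of the two members, the blind forecast that the fluoro member would have the lower barrier holds: the barrier in electronic energy above the separated molecules at ωB97M-V/def2-TZVP//B3LYP-D3(BJ)/def2-SVP in the gas phase for the 2-furyl member, 23.9 kcal/mol, is higher than that for the fluoro member, 21.7 kcal/mol. The blind forecast of 2.0 kcal/mol for the gap by which the fluoro member would lie below the other, both barriers taken in electronic energy above the separated molecules at ωB97M-V/def2-TZVP//B3LYP-D3(BJ)/def2-SVP in the gas phase, came out 0.2 kcal/mol too small, which counts as a hit. Stated from one member to the other, the barrier in electronic energy above the separated molecules at ωB97M-V/def2-TZVP//B3LYP-D3(BJ)/def2-SVP in the gas phase of the fluoro member lies 2.2 kcal/mol below that of the 2-furyl member.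

What has to be known next is how each transition state is built. Both are exo, with the reacting atoms in a ring of six. Bonds and charges need a definition here: by bond order is meant the Wiberg bond order in the IAO basis, by charge the IAO charge, at B3LYP-D3(BJ)/def2-SVP. The changed group stands one carbon away from C5. Next to ask about is C6-C5, then C4-O2, then the charges on the four reacting atoms. Does the swap of groups leave any mark on these? The two members are about the same in the C6-C5 distance, the C4-O2 distance, the charge on C6, the charge on C4, the charge on C5 and the charge on O2, all at the transition state. Within the 2-furyl member, C6-C5 is further along than C4-O2 at the transition state of the 2-furyl member. Along the path, the transition state is central in both members.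

Where does the step end? The reaction energy in electronic energy between the separate, relaxed molecules of the two sides at ωB97M-V/def2-TZVP//B3LYP-D3(BJ)/def2-SVP in the gas phase for the 2-furyl member, 0.1 kcal/mol, is higher than that for the fluoro member, -2.5 kcal/mol.

One last check remains: what do the barriers look like at the level that supplied the geometries? The barrier in electronic energy above the separated molecules at B3LYP-D3(BJ)/def2-SVP in the gas phase for the 2-furyl member, 21.9 kcal/mol, is higher than that for the fluoro member, 19.0 kcal/mol.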